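`CO[C@@H]1[C@@H](O)[C@@H](O)[C@H](Oc2ccc3c(oc(=O)[c:4]([NH:7][C:2](=[O:1])[CH2:6][CH3:3])[cH:5]3)c2C)OC1(C)C`

At C2 sit the carbonyl oxygen O1 and an ethyl chain through C6, and at N7 sit H7 and the ring carbon C4 of a coumarin, whose far end carries a sugar through an ether oxygen. The whole molecule, with start and end drawn alike, is `CO[C@@H]1[C@@H](O)[C@@H](O)[C@H](Oc2ccc3c(oc(=O)[c:4]([NH:7][C:2](=[O:1])[CH2:6][CH3:3])[cH:5]3)c2C)OC1(C)C`, and the moving part is C2-N7. What happens here is a turn around the bond from carbon to nitrogen of an N-aryl amide. We take C2-N7 as our axis and treat the coumarin and the ethyl chain as the parts it carries. Behind both geometries and energies stands the neural network potential OrbMol v2.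

A forecaster saw the drawing, the type of step and a note on the start, and no number. The forecaster took C2-N7 for the partial double bond of a secondary amide and judged the starting form flat and unusually well stabilised, with H7 touching the lactone carbonyl oxygen and the hydrogen on C5 pointing towards O1. The end state, with the ring beside the ethyl group and H7 beside O1, lost both contacts and forced the ring out of the amide plane against C6, which placed it further uphill than a plain anilide. At the saddle point the forecaster pictured the amide plane roughly perpendicular and the nitrogen pyramidal, with amide resonance gone. The electron-poor ring, still able to accept some of the nitrogen lone pair, seemed likely to trim the usual gas-phase amide barrier, while the stabilised start and the broken contacts added height back. The axis was expected to stretch towards a single bond, with the distant sugar left as a spectator.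

Now the calculation. Energies are gas-phase electronic energy, measured from the starting form. The path demands a climb of 17.3 kcal/mol to the saddle point and then leaves a barrier of 10.5 kcal/mol for the way back. The path was traced from a single initial conformer. The forecast of 16.0 kcal/mol for the barrier turned out 1.3 kcal/mol too low. The end lies 6.8 kcal/mol above the start. For the end minus the start the forecast stood at 5.5 kcal/mol, 1.3 kcal/mol too low.

Next we follow the atoms on the board. The side of O1 is held by C4 in the starting form and by H7 in the final form. In the starting form the torsion O1-C2-N7-H7 is about 175°, at the top of the barrier 68°, in the final form about 15°. In the starting form the dihedral angle O1-C2-N7-C4 is about 0°, at the top of the barrier -67°, in the final form about 180°. At the top of the barrier C4 and H7 straddle the carbonyl plane and lean toward O1. C2-N7 goes from 1.37 Å through 1.45 Å at the top of the barrier to 1.38 Å. The forecast of 1.44 Å for the axis at the transition state proved 0.01 Å too short. The sum of the three bond angles at N7 is 360° in the starting form, about 345° at the top of the barrier and 359° in the final form. At the top of the barrier C2-O1 stands at 1.20 Å; it is 1.22 Å in the starting form and 1.21 Å in the final form.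

Now the neighbours. The group joined through C6-C2 turns as well: the torsion C3-C6-C2-O1 passes from about -25° through 1° at the top of the barrier to about 80°. The group joined through N7-C4 turns as well: at the top of the barrier the departure from flat about N7-C4 comes to about 25°; it is about 5° in the starting form and about 35° in the final form. Just one of the two ways over the top was followed. Every figure on our board has this pedigree. OrbMol v2 imitates ωB97M-V/def2-TZVPD.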